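Put yourself in front of the two structures, with nothing else at hand. The forecaster reasoned that the carbon end of the diazo group would be the nucleophilic end of its molecule. It reasoned that the nitro group should pull density out of the double bond, so that the unsubstituted methylene end would be the electrophilic one. From this the forecaster expected the carbon-carbon contact to be at an ordinary forming distance at the saddle point. The contact from the terminal nitrogen to the carbon that carries both methyl and nitro groups was expected to be considerably longer. What about the height of the climb? The forecaster thought that the amide carbonyl next to the diazo carbon should take away some nucleophilicity, and it thought that the nitroalkene would make up for this. It also judged the s-cis arrangement of the amide carbonyl relative to the diazo C=N bond to be a less convenient one for the approach, so a moderate barrier was expected. And the look of the saddle point? The forecaster argued that cycloadditions of this kind should have both new bonds still long there, and it guessed an early transition state.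

Now name the players, so that you can follow the rest: partner A is `CN(C)C(=O)[CH:1]=[N+:4]=[N-:8]`, which bears C1, N4 and N8, and partner B is `[CH2:2]=[C:3](C)[N+](=O)[O-]`, which bears C2 and C3. The whole change, with labels, is `CN(C)C(=O)[CH:1]=[N+:4]=[N-:8].C[C:3]([N+](=O)[O-])=[CH2:2]>>CN(C)C(=O)[C@@H:1]1[N:4]=[N:8][C@@:3](C)([N+](=O)[O-])[CH2:2]1`. Read it off as drawn. C1-C2 forms and N8-C3 forms, and the product `CN(C)C(=O)[C@H:1]1[CH2:2][C@:3](C)([N+](=O)[O-])[N:8]=[N:4]1` contains a five-membered ring made of C1, C2, C3, N8 and N4. The double bond C2-C3 drops to a single bond, and C1-N4 drops to a single bond as well. In the calculation the path runs in one stage.

Where do the two new contacts stand at the saddle point? Take the carbon-carbon one to begin with. The optimised structure has a C1-C2 distance of 2.11 Å at the transition state. On this length, the forecast of 2.20 Å for C1-C2 came out 0.09 Å too long, which counts as a hit. At the far end you find a C1-C2 distance of 1.53 Å at the product end of the path, which tells you what the contact is heading for.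

Then the nitrogen-carbon contact. Here the saddle point shows an N8-C3 distance of 2.34 Å at the transition state. The forecast of 2.72 Å for N8-C3 came out 0.38 Å too long. In the finished ring the same pair of atoms has an N8-C3 distance of 1.50 Å at the product end of the path.

Lengths are one way to ask how far a bond has come; bond orders are another. A word on terms: by bond order is meant the Wiberg bond order in the IAO basis, by charge the IAO charge, at B3LYP-D3(BJ)/def2-SVP. Counted that way, C1-C2 stands at 43% of its change in bond order at the transition state, and N8-C3 stands at 26% of its change in bond order. You can also ask for one figure that covers both: on average the two forming bonds stand at 34% of their change in bond order. As to the position of the saddle point along the path, the blind forecast that the transition state would be early holds: the saddle point is early.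

What does it cost each molecule to take up the shape it has there? For that you need energies, and a convention for them: the level is ωB97M-V/def2-TZVP//B3LYP-D3(BJ)/def2-SVP in the gas phase and the energies are given in electronic energy, unless something else is named; a barrier is counted from the separated molecules. The calculation asks for 19.3 kcal/mol of electronic energy to distort partner A into its transition-state shape at B3LYP-D3(BJ)/def2-SVP in the gas phase. The alkene needs 9.4 kcal/mol of electronic energy to distort partner B into its transition-state shape at B3LYP-D3(BJ)/def2-SVP in the gas phase. Against these two costs stands an electronic interaction energy of -20.6 kcal/mol between the two distorted partners at the transition state at B3LYP-D3(BJ)/def2-SVP in the gas phase.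

How high is the climb itself? Computed from the separated pair, you get a barrier in electronic energy above the separated molecules at ωB97M-V/def2-TZVP//B3LYP-D3(BJ)/def2-SVP in the gas phase that comes to 12.1 kcal/mol. For the height, the blind forecast of 12.0 kcal/mol for the barrier in electronic energy above the separated molecules at ωB97M-V/def2-TZVP//B3LYP-D3(BJ)/def2-SVP in the gas phase came out 0.1 kcal/mol too low, which counts as a hit.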